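Read from the drawing, `FC(F)[C@@H:3]1[CH:1]=[CH:7][CH2:6][CH:8]=[CH:2]1>>FC(F)[c:3]1[cH:1][cH:7][cH:6][cH:8][cH:2]1.[H][H]` places a difluoromethyl group on C3, a ring carbon that also bears H3, while C6, the ring carbon opposite, is a methylene carbon bearing H6.

The step drawn here, read from left to right, is a loss of dihydrogen from a cyclohexa-1,4-diene to an arene.

The reactant ring has six carbons, with double bonds at C1-C7 and C8-C2; C1 and C2 flank C3, and C7 and C8 flank C6. The products are difluoromethylbenzene and dihydrogen. Two bonds break, H3-C3 and C6-H6, and one forms, H3-H6, joining the two hydrogens. C3-C1, C3-C2, C7-C6 and C6-C8, drawn single in the reactant, gain double-bond character in the arene ring, and C1-C7 and C8-C2, drawn double, become bonds of that ring.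

As its zero a barrier has the reactant at its lowest located minimum; the barriers told here are electronic energies, all at B3LYP-D3(BJ)/def2-SVP; the structures are the gas-phase ones throughout, and a solvent model is laid on them in single-point calculations. For this step the calculation gives a barrier of 47.2 kcal/mol in a conductor-like polarizable continuum model of acetonitrile and of 47.4 kcal/mol in the SMD (solvation model based on density) continuum model of acetonitrile: the change of model shifts the barrier by +0.2 kcal/mol. With 117 steps of this class counted, the median shift of the barrier is +0.3 kcal/mol; eight of ten lie between +0.2 kcal/mol and +0.3 kcal/mol; this step belongs to those counted and lies at the lower edge of that span. As for a further step of this class, add 0.3 kcal/mol to the value in the conductor-like model of acetonitrile, and the result estimates that step's barrier in the SMD model of acetonitrile, the margin being 0.1 kcal/mol (so far does the span reach from its median); that margin is on the change of model alone. Taking this step as the case, 47.2 kcal/mol plus 0.3 kcal/mol is 47.5 kcal/mol; the barrier computed in the SMD model of acetonitrile is 47.4 kcal/mol; the two lie 0.1 kcal/mol apart, inside the margin; the barrier in the conductor-like model of acetonitrile, left as it is, lies 0.2 kcal/mol from the value computed in the SMD model of acetonitrile.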